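`C[C:4]#[N+:3][O-:2].CC(C)/[CH:8]=[CH:7]/[N+](=O)[O-]`

Let us draw the ring in which the bonds change: O2, N3, C4, C8 and C7, five reacting atoms closing on one another at the saddle point. Three of them come from `C[C:4]#[N+:3][O-:2]`, where C4 carries a methyl group, N3 is drawn with a positive charge and O2 with a negative one. The other two come from `CC(C)/[CH:8]=[CH:7]/[N+](=O)[O-]`, where C8 bears the isopropyl group and C7 the nitro group.

What has to happen? C4-C8 forms, and O2-C7 forms. The bond C4-N3, drawn triple, drops to a double bond. The bond C8-C7, drawn double, drops to a single bond. What we end with is `CC(C)[C@@H:8]1[C:4](C)=[N:3][O:2][C@H:7]1[N+](=O)[O-]`, a ring of five atoms as drawn, with the nitro group on the carbon next to oxygen and the isopropyl group on the carbon next to it.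

Now the questions we write on the board. How high is the climb from the two separate molecules to this saddle point? How does the number differ when we keep the structures and change only the level at which the energy is evaluated? We leave both open until the energies are in front of us.

Before any energy, our convention: the level is B3LYP-D3(BJ)/def2-SVP in the gas phase and the energies are given in electronic energy, unless something else is named; a barrier is counted from the separated molecules. That is also where the saddle point and the minima were optimised; every other level is a single point on those structures.

At the geometry's own level we have a barrier in electronic energy above the separated molecules at B3LYP-D3(BJ)/def2-SVP in the gas phase that comes to 8.1 kcal/mol. The product side follows with a reaction energy in electronic energy between the separate, relaxed molecules of the two sides at B3LYP-D3(BJ)/def2-SVP in the gas phase that comes to -42.7 kcal/mol.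

We take the related level next, and the computed result is a barrier in electronic energy above the separated molecules at B3LYP/6-31G(d)//B3LYP-D3(BJ)/def2-SVP in the gas phase that comes to 15.1 kcal/mol. Against our starting point, going from B3LYP-D3(BJ)/def2-SVP to B3LYP/6-31G(d)//B3LYP-D3(BJ)/def2-SVP, in electronic energy in the gas phase, raises the barrier, counted from the separated molecules, by 7.1 kcal/mol. For the ring closure as a whole we write down a reaction energy in electronic energy between the separate, relaxed molecules of the two sides at B3LYP/6-31G(d)//B3LYP-D3(BJ)/def2-SVP in the gas phase that comes to -37.7 kcal/mol.

Then we turn to the other family of levels, one basis set after the other. Here the calculation finds a barrier in electronic energy above the separated molecules at M06-2X/6-311+G(d,p)//B3LYP-D3(BJ)/def2-SVP in the gas phase that comes to 13.5 kcal/mol. As for the shift, going from B3LYP-D3(BJ)/def2-SVP to M06-2X/6-311+G(d,p)//B3LYP-D3(BJ)/def2-SVP, in electronic energy in the gas phase, raises the barrier, counted from the separated molecules, by 5.4 kcal/mol. Beside it on the board stands a reaction energy in electronic energy between the separate, relaxed molecules of the two sides at M06-2X/6-311+G(d,p)//B3LYP-D3(BJ)/def2-SVP in the gas phase that comes to -48.5 kcal/mol.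

One level remains, and for it we note a barrier in electronic energy above the separated molecules at M06-2X/def2-TZVP//B3LYP-D3(BJ)/def2-SVP in the gas phase that comes to 16.0 kcal/mol. Its product side has a reaction energy in electronic energy between the separate, relaxed molecules of the two sides at M06-2X/def2-TZVP//B3LYP-D3(BJ)/def2-SVP in the gas phase that comes to -45.4 kcal/mol. And for the last shift, going from B3LYP-D3(BJ)/def2-SVP to M06-2X/def2-TZVP//B3LYP-D3(BJ)/def2-SVP, in electronic energy in the gas phase, raises the barrier, counted from the separated molecules, by 7.9 kcal/mol.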